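Bonds to make and break, read straight off `Cl[C:7]1=[CH:8]CC[CH:1]=[CH:6]1.O=[N+]([O-])[C:4]#[C:2]C(F)(F)F>>O=[N+]([O-])[C:4]1=[C:2](C(F)(F)F)[C@H:1]2CC[C@@H:8]1[C:7](Cl)=[CH:6]2`. As drawn, from left to right, this step is a Diels-Alder reaction with an alkyne as the dienophile.

New on the product side: C8-C4 and C1-C2, two bonds, each joining a carbon of one molecule to a carbon of the other. Nothing comes apart outright; the changes elsewhere are in bond multiplicity. C8-C7 drops to a single bond, C6-C1 drops to a single bond, C7-C6 rises to a double bond, and the triple bond C4-C2 drops to a double bond.

Now the molecules. `Cl[C:7]1=[CH:8]CC[CH:1]=[CH:6]1` is a six-membered carbon ring, and going round it I meet C7, C8, two methylene carbons, C1 and C6. Its diene runs from C8 through C7 and C6 to C1. Chlorine sits on C7, an inner carbon of the diene, while C6 carries a hydrogen. The diene ends, C8 and C1, each carry one hydrogen and one of the methylene carbons, and those two methylene carbons are bonded to each other.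

The other molecule, `O=[N+]([O-])[C:4]#[C:2]C(F)(F)F`, is an alkyne with no hydrogen on either alkyne carbon: the nitro group is on C4 and the trifluoromethyl group is on C2.

The product, `O=[N+]([O-])[C:4]1=[C:2](C(F)(F)F)[C@@H:1]2[CH:6]=[C:7](Cl)[C@H:8]1CC2`, is bicyclic. C1 and C8 are the bridgeheads, each still with its hydrogen, and the three bridges between them are C4 and C2, C7 and C6, and the two methylene carbons. Orientation as drawn: the nitro-bearing C4 is bonded to C8, the neighbour of the chlorine-bearing C7, and the trifluoromethyl-bearing C2 is bonded to C1, the neighbour of C6.

The energies are electronic, in the gas phase; both levels are run on one set of geometries, from B3LYP-D3(BJ)/def2-SVP; by reaction energy is meant the difference between the separate, relaxed molecules of the two sides. For this step the calculation gives a reaction energy of -63.9 kcal/mol at B3LYP/def2-SVP and of -74.6 kcal/mol at B3LYP-D3(BJ)/def2-SVP, a shift of -10.7 kcal/mol. Over 393 counted steps of this class, shifts run from -11.8 kcal/mol to -7.0 kcal/mol in eight cases of ten, with a median of -9.3 kcal/mol; among those counted, this step lies inside that span. On a further step of the class, take 9.3 kcal/mol off its reaction energy at B3LYP/def2-SVP to estimate the one at B3LYP-D3(BJ)/def2-SVP, with a margin of 2.5 kcal/mol, that span's farthest reach from its median; the margin tells how well the one level can stand in for the other in this class, not how accurate either is. This step by the rule: -63.9 kcal/mol less 9.3 kcal/mol comes to -73.2 kcal/mol, against -74.6 kcal/mol at B3LYP-D3(BJ)/def2-SVP; the two values lie 1.4 kcal/mol apart, inside the margin; if the 9.3 kcal/mol is left out, the gap comes to 10.7 kcal/mol.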